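`C[C:4](=O)[O:9]/[C:8](C)=[CH:2]\[C:1](C)=[N:3]\C(F)(F)F>>C[C:4](=O)[N:3](C(F)(F)F)/[C:1](C)=[CH:2]\[C:8](C)=[O:9]`

`COC/[N:3]=[C:1](C)/[CH:2]=[C:8](/C)[O:9][C:4](C)=O>>COC[N:3](/[C:1](C)=[CH:2]\[C:8](C)=[O:9])[C:4](C)=O`

The pair shown is made of two reactions of a single class: each time, from left to right as drawn, a 1,5-shift of an acyl group from oxygen to nitrogen.

The trifluoromethyl member and the methoxymethyl member share one chain of atoms, O9, C8, C2, C1 and N3, and one acetyl group, whose carbonyl carbon is C4. The left-hand side of each reaction is a single molecule, an enol ester that also contains an imine. The right-hand side is again a single molecule, an amide that also contains a ketone. The right-hand side has the new bond N3-C4, and O9-C4 is lost. C1-C2 rises to a double bond and C8-O9 rises to a double bond, while N3-C1 drops to a single bond and C2-C8 drops to a single bond. The one group that is changed is the substituent on N3: a trifluoromethyl group in the trifluoromethyl member, a methoxymethyl group in the methoxymethyl member. On each side this group stands directly on N3, an atom whose bonds change, and on the right-hand side N3 also bears C4. The carbon bonded to N3 carries three fluorine atoms in the trifluoromethyl member; in the methoxymethyl member it is a methylene carbon carrying the methoxy oxygen.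

The same structures, optimised at B3LYP-D3(BJ)/def2-SVP, are used for both kinds of energy, and the harmonic frequencies come from that level; reaction energies are ranked with their signs, the more negative being the lower, and not ranked at 1.0 kcal/mol or less apart; a reaction energy is, for both members, the difference between the reactant and the product, each at its lowest located minimum, left-hand side subtracted from right-hand side; the level B3LYP-D3(BJ)/def2-SVP and the gas phase are common to the four reaction energies; the conditions behind a free energy are an ideal gas at 1 atm for each molecule, and 298.15 K.

In electronic energy the reaction energy of the trifluoromethyl member is -2.8 kcal/mol and that of the methoxymethyl member -14.1 kcal/mol; the two differ by 11.3 kcal/mol, with the methoxymethyl member the lower.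

In free energy, -2.7 kcal/mol is computed as the reaction energy of the trifluoromethyl member, -12.9 kcal/mol as that of the methoxymethyl member: the methoxymethyl member is lower in reaction energy by 10.2 kcal/mol.

On paper, the methoxymethyl member's reaction forwards and the trifluoromethyl member's backwards add up to an exchange, whose energy is the methoxymethyl member's reaction energy less the trifluoromethyl member's.

As the kind of energy changes, the trifluoromethyl member's reaction energy shifts by +0.1 kcal/mol, the methoxymethyl member's by +1.2 kcal/mol; the difference was -11.3 kcal/mol and becomes -10.2 kcal/mol: a change of 1.1 kcal/mol.

Within the class (169 counted pairs from 148 reactions), the median shift of a reaction energy is 1.5 kcal/mol in size, the median change of a difference 0.6 kcal/mol; eight in ten differences change by 1.1 kcal/mol or less; of 108 pairs with a lower member in electronic energy, that member is still the lower in free energy in 98, the other one in none, and the call is too close in 10; this pair is one of the pairs counted for the class.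

For a pair of the class that was not counted, the difference in electronic energy is kept as the estimate in free energy, with 1.1 kcal/mol either way covering eight cases out of ten; in 98 of the 108 ranked pairs the lower member stays the same; a difference changes by 0.6 kcal/mol in the median, a reaction energy on its own shifts by 1.5 kcal/mol: at least twice as much; what is measured is the change of the kind of energy, not the error of the harmonic treatment.

Carried over unchanged, this pair's difference would be off by 1.1 kcal/mol, within the 1.1 kcal/mol allowed; the ranking is the same both times: the methoxymethyl member lies lower in electronic energy and in free energy.

How often such an estimate holds was counted on some computed cases of the class; for further cases it may hold less often.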